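Four bonds change in `N[O:9][CH2:7][C@H:5](N)[N:6](N)O>>N[O:9][C@H:5](N)[CH2:7][N:6](N)O`. As drawn, the molecule is a two-carbon chain: a methylene carbon bearing an aminooxy group, joined to a carbon bearing an amino group and a nitrogen that itself has an amino and a hydroxy group. The oxygen and that nitrogen trade carbons: C7-N6 forms, C5-O9 forms, C7-O9 breaks, C5-N6 breaks. The reacting atoms make a ring of four atoms at the transition state.

Atom by atom, the IAO charge, at B3LYP-D3(BJ)/def2-SVP, in e at the reactant end of the path, then at the transition state, then at the product end: C7 -0.03, -0.06, -0.15; O9 -0.33, -0.54, -0.35; C5 0.08, 0.13, 0.18; N6 -0.04, -0.15, -0.02.

O9 is the oxygen of the aminooxy group, with an amino nitrogen on its other side; N6 is the nitrogen that keeps its amino and hydroxy groups throughout. The calculation finds that of the three places it is at the transition state that O9 is most negative: by 0.21 e against the reactant end of the path, by 0.19 e against the product end; of the three places it is at the transition state that N6 is most negative: by 0.11 e against the reactant end of the path, by 0.13 e against the product end. Taken together, the labelled atoms bear more charge, whatever its sign, at the transition state than at either end of the path.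

The Wiberg bond orders (IAO basis, at B3LYP-D3(BJ)/def2-SVP) of the bonds that change, again at the reactant end of the path, the transition state and the product end: C7-N6 0.01, 0.40, 0.99; C5-O9 0.03, 0.10, 0.90; C7-O9 0.98, 0.36, 0.03; C5-N6 0.94, 0.20, 0.03.

C5-N6 ties the substituted nitrogen to the carbon that also holds the free amino group, and C5-O9 is the bond that puts the aminooxy oxygen on that same carbon. In the computed path, at the transition state C5-N6, which breaks, has gone through 81% of its change in bond order, the most among the bonds that form or break, and C5-O9, which forms, through 7%, the least.

Both O9 and N6 sit at the end of one bond that goes and one bond that comes. The Wiberg orders of an atom's own changing bonds, summed at the reactant end of the path, then at the transition state, then at the product end: O9 (C5-O9 and C7-O9): 1.01, 0.46, 0.93, with its lowest value at the transition state; N6 (C7-N6 and C5-N6): 0.95, 0.60, 1.02, with its lowest value at the transition state. Of every 100 labelled atoms, in the steps computed for this set as this one was, that have two or more changing bonds and are more negative at the transition state than at either end of the path, the sum of these bonds' orders is lowest at the transition state, by 0.10 or more against both ends, in 95, neither lowest nor highest by that much in 5, and highest in 0; O9 is one of the 95 with the lowest sum at the transition state; N6 is one of the 95 with the lowest sum at the transition state.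

For this swap of O9 and N6 across the two carbons the optimised saddle point stands for an 82.9 kcal/mol barrier in electronic energy above the minimum at the reactant end of the path at ωB97M-V/def2-TZVP//B3LYP-D3(BJ)/def2-SVP in the gas phase.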